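Notes to self, for when I come back to this rearrangement. Start at the reactant end of the path, where every bond stands as drawn in `CC(=O)c1cccc[c:8]1[O:9]/[C:5](C)=[N:1]/C`. A benzene ring carries two neighbouring substituents: an acetyl group, and on C8 the oxygen O9. O9 links the ring to C5. C5 bears a methyl group and is double-bonded to N1, and N1 bears a methyl group of its own.

Now the other end, `CC(=O)c1cccc[c:8]1[N:1](C)[C:5](C)=[O:9]`. The ring carbon C8 carries N1 in place of O9, and O9 is a carbonyl oxygen on C5. N1 has three carbon neighbours in this drawing: C8, C5 and its methyl group. The six ring atoms, the acetyl group and both methyl groups look the same in the two drawings, and no bond to hydrogen is involved.

Reading one drawing against the other gives the list to keep in mind. C8-N1 forms and C8-O9 breaks. O9-C5 rises to a double bond, and C5-N1 drops to a single bond. O9, C5 and N1 stay linked in both drawings, so the whole change is a matter of which end of that chain is attached to C8.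

I will follow the two bonds at C8 by length and by bond order; by bond order is meant the Wiberg bond order in the IAO basis. The open questions are these. Where in the stretch of changing bonds does the transition state lie? How high is it? Do C8-N1 and C8-O9 change together, or one after the other? And is there any stop on the way to the product end?

Energies come in next. Unless something else is named, an energy here is an electronic energy at B3LYP-D3(BJ)/def2-SVP in the gas phase, and a barrier is counted from the minimum at the reactant end of the path. The two distances to watch are the gap C8-N1 and the link C8-O9. 4% into the stretch of the path in which the bonds change, the electronic energy at B3LYP-D3(BJ)/def2-SVP in the gas phase stands at 16.3 kcal/mol above the minimum at the reactant end of the path; C8-N1 is 2.23 Å long (bond order 0.07), C8-O9 is 1.41 Å long (0.95).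

From there, move on to the top of the pass. Where on the stretch does it lie? The transition state comes at 46% of the stretch of the path in which the bonds change, and judged by how far the bond changes have come, the transition state is central. Next question: how high is this pass? In the calculation it comes out as a 32.3 kcal/mol barrier in electronic energy above the minimum at the reactant end of the path at B3LYP-D3(BJ)/def2-SVP in the gas phase. Right beside it goes a 32.6 kcal/mol barrier in electronic energy above the minimum at the reactant end of the path at ωB97M-V/def2-TZVP//B3LYP-D3(BJ)/def2-SVP in the gas phase.

Back to C8, the atom that holds both the old bond and the new one, and to the question of their order. Along the path C8-O9 lags behind C8-N1. Placing each bond on the stretch, C8-N1 is half changed at 43% of the stretch of the path in which the bonds change, and C8-O9 is half changed at 61% of that stretch.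

That leaves the question of a stop on the way. The path runs in one stage. To close these notes, back to the same two distances at the other end of the stretch, with the carbonyl at C5 and the new link at the ring in view. 97% into the stretch of the path in which the bonds change, the electronic energy at B3LYP-D3(BJ)/def2-SVP in the gas phase stands at 1.4 kcal/mol above the minimum at the reactant end of the path; C8-N1 is 1.47 Å long (bond order 0.95), C8-O9 is 2.17 Å long (0.07).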